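`C[C@H:1]1[CH:7]=[C:4](c2ccccc2)[CH2:3][S:6]1(=O)=O>>C/[CH:1]=[CH:7]/[C:4](c1ccccc1)=[CH2:3].O=[S:6]=O`

`CC(=O)OC[C:4]1=[CH:7][C@H:1](C)[S:6](=O)(=O)[CH2:3]1>>CC(=O)OC[C:4](/[CH:7]=[CH:1]/C)=[CH2:3].O=[S:6]=O`

Taken from left to right as drawn, the one reaction is a cheletropic loss of sulfur dioxide from a 3-sulfolene to a diene and so is the other.

The single change between the two structures is the group on C4: a phenyl group in the phenyl member, an acetoxymethyl group in the acetoxymethyl member. The left-hand side of each reaction is one molecule, with a five-membered ring of four carbon atoms and one sulfur atom, and that sulfur atom carries two oxygen atoms. The ring atoms in sequence are S6, C1, C7, C4 and C3, with a double bond between C7 and C4. The right-hand side is two molecules: an open-chain diene and sulfur dioxide. The bond changes are the same for both members. C1-S6 and C3-S6 break, and S6 stays with its two oxygen atoms. C1-C7 rises to a double bond, C4-C3 rises to a double bond, and C7-C4 drops to a single bond. The carbon chain of the diene is C1, C7, C4, C3, with C3 as its methylene end. On both sides the changed group stands on C4, an atom whose bonds change. In the phenyl member a ring carbon of the phenyl group is bonded to C4. In the acetoxymethyl member the methylene carbon of the group is bonded to C4, and the ester oxygen stands on that methylene carbon.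

Neither the level nor the medium changes: each number is a reaction energy at B3LYP-D3(BJ)/def2-SVP in the gas phase; either member's reaction energy is a difference between the separate, relaxed molecules of the two sides: right-hand side less left-hand side; reactants and products keep the structures optimised at B3LYP-D3(BJ)/def2-SVP, where their harmonic frequencies are computed as well; lower means more negative or less positive, and a lower member is named only where the two differ by more than 1.0 kcal/mol; each free energy is that of ideal gases at 1 atm and 298.15 K; two product molecules have more free motion than the one reactant had, and only the free energy counts that gain of entropy. In electronic energy, 10.5 kcal/mol is computed as the reaction energy of the phenyl member, 8.8 kcal/mol as that of the acetoxymethyl member, so that the acetoxymethyl member lies 1.7 kcal/mol lower. The reaction energies in free energy are -6.3 kcal/mol (the phenyl member) and -7.4 kcal/mol (the acetoxymethyl member): the acetoxymethyl member is lower in reaction energy by 1.1 kcal/mol. Subtracting the phenyl member's reaction energy from the acetoxymethyl member's gives the energy of a formal exchange: the acetoxymethyl member's reaction forwards, the phenyl member's backwards. The shifts from electronic energy to free energy are -16.8 kcal/mol (the phenyl member) and -16.2 kcal/mol (the acetoxymethyl member); the difference reads -1.7 kcal/mol in electronic energy and -1.1 kcal/mol in free energy and so changes by 0.6 kcal/mol. In this class, where 365 pairs of 285 reactions are counted, signs aside, the median is 16.4 kcal/mol for a reaction energy's shift and 0.4 kcal/mol for a difference's change, and 0.8 kcal/mol bounds the change in eight pairs out of ten; for the 269 pairs that can be ranked in electronic energy, the ranking in free energy is the same in 248, reversed in none and too close to call in 21; this pair was itself counted. For a pair of the class that was not counted, no correction is applied: the difference in electronic energy is taken over in free energy, and eight times out of ten that misses by 0.8 kcal/mol or less; of the 269 ranked pairs the ranking survives in 248; one reaction energy alone shifts by 16.4 kcal/mol in the median, at least double the 0.4 kcal/mol of a difference; agreement between the two settings is counted; the accuracy of the harmonic treatment is a separate matter. This pair's own difference changes by 0.6 kcal/mol between the two settings, within the rule's 0.8 kcal/mol; the ranking is the same both times: the acetoxymethyl member lies lower in electronic energy and in free energy.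

How often such an estimate holds was counted on some computed cases of the class; for further cases it may hold less often.

On the same geometries the more reliable ωB97M-V/def2-TZVP gives electronic reaction energies of +18.5 kcal/mol for the phenyl member and +17.7 kcal/mol for the acetoxymethyl member.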